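Which bonds have to be made and broken in the step `CC1=[N:9][CH2:1][CH2:6]NC1>>CC(CN[CH3:6])=[N+:9]=[CH-:1]`, C6-H1, C1-H1 and C6-C1 among them, and what barrier does the step carry in two kinds of calculation? The steps of one class all share one pattern of changing bonds between the same elements; in this step a carbon-hydrogen bond forms, a carbon-carbon bond breaks, a carbon-hydrogen bond breaks and a carbon-nitrogen single bond becomes a double bond; the members are steps that start from one molecule, taken from two public data sets and computed anew. In the steps of one class the same bonds change and the same ones share an atom; the members have at most 10 non-hydrogen atoms. The reactant `CC1=[N:9][CH2:1][CH2:6]NC1` is a six-membered ring of four carbons and two nitrogens. N9 is an imine nitrogen, double-bonded to the ring carbon that bears the methyl group and single-bonded to C1. C1 is a methylene carbon holding H1 and a second hydrogen. Its neighbour C6, also a methylene carbon, is joined to the ring's amine nitrogen, which carries one hydrogen. The step breaks C6-C1, the ring bond between the two methylene carbons, and H1 leaves C1 to form C6-H1 in the same step. At the saddle point three of the four named atoms form a ring and the other lies outside it. The product `[CH-:1]=[N+:9]=C(C)CN[CH3:6]` is an open chain in which C6 is a methyl group on the amine nitrogen. C1-N9 rises to a double bond, and N9 now stands between two double bonds with a formal positive charge. C1 bears one hydrogen and a formal negative charge. Electronic energies in the gas phase, barriers from the minimum at the reactant end of the path; both levels on geometries from B3LYP-D3(BJ)/def2-SVP. -0.3 kcal/mol: by so much this step's barrier moves from B3LYP/def2-SVP, 76.3 kcal/mol, to B3LYP-D3(BJ)/def2-SVP, 76.0 kcal/mol. In its class, 94 steps computed alike, the same change comes to 0.0 kcal/mol in the median and to between -0.5 kcal/mol and +0.4 kcal/mol in eight of ten: this step lies inside that span. The class's median move is small, 0.0 kcal/mol, so it is the allowance that counts; take the barrier at B3LYP/def2-SVP of a next step computed alike and add the median of its class; the barrier at B3LYP-D3(BJ)/def2-SVP should lie within 0.5 kcal/mol of that: it held in eight of ten or more of these steps. Left as it stands, this step's 76.3 kcal/mol at B3LYP/def2-SVP lies 0.3 kcal/mol from its barrier at B3LYP-D3(BJ)/def2-SVP; the sum with the median, 76.3 kcal/mol, is 0.3 kcal/mol off, within the allowance. The 94 steps counted include this step. With the geometries unchanged, a better level, ωB97M-V/def2-TZVP, gives this step a barrier of 86.5 kcal/mol.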